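Student: How high is the barrier for this fragmentation, and what does its transition state look like, compared with what one can tell from the drawings alone?

Tutor: Let us begin with what the forecaster had in hand. It saw the drawn structures, the list of bonds that change, the method and the medium. It saw none of the calculated numbers. The reaction is `[H]/N=[C:7](/[N:6]=[N:4]\C)[C:8](C)(C)[CH3:5]>>C[C:8](C)=[CH2:5].C[NH:4][N:6]=[C:7]=N`. The reactant is `[H]/N=[C:7](/[N:6]=[N:4]\C)[C:8](C)(C)[CH3:5]`, and the two products are `C[C:8](C)=[CH2:5]` and `C[NH:4][N:6]=[C:7]=N`. Read the drawings side by side. In the reactant H5 is bonded to C5, a methyl carbon on the quaternary carbon C8, and C8 is bonded to C7. In the products N4-H5 forms, C5-H5 breaks and C8-C7 breaks. C8-C5 rises to a double bond. C7-N6 rises to a double bond, and N6-N4 drops to a single bond. The reacting atoms H5, C5, C8, C7, N6 and N4 form a ring of six atoms at the saddle point.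

Now the forecaster's reasoning. The forecaster thought that N4 would accept the hydrogen readily through its lone pair. It reasoned that the imine nitrogen on C7 would stabilise the cumulated unit as it develops. The forecaster argued that the loss of the C8-C7 bond should be helped by the substituted alkene that results. Against this, the forecaster reasoned that the bond from an unactivated methyl carbon to hydrogen would be costly to break, and that folding the chain so that N4 reaches H5 would cost some freedom. From this balance it expected a barrier that is neither small nor extreme.

For the geometry, the forecaster pictured the hydrogen roughly in the middle of its transfer, so C5-H5 should be stretched. The forecaster assumed that the carbon-carbon cleavage would be somewhat less advanced than the hydrogen motion, so C8-C7 should be elongated but interacting. The forecaster concluded that the transition state would be central, since both changes were thought to be partly advanced.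

Now the calculation. On the geometry, the saddle point shows N4-H5 at 1.39 Å and C5-H5 at 1.27 Å and C8-C7 at 2.32 Å at the transition state. A word on definitions: the bond orders are of Wiberg's kind, in the IAO basis and the charges are IAO charges, at B3LYP-D3(BJ)/def2-SVP on the data set's geometries. On the hydrogen's two bonds: C5-H5 has made 42% of its change in bond order at the transition state, and N4-H5 has made 39% of its change in bond order. On the carbon-carbon bond: C8-C7 has made 69% of its change in bond order. Setting the two breaking bonds side by side, C8-C7 is further along than C5-H5 at the transition state, because the bond order of C8-C7 at the transition state, 0.29, is smaller than that of C5-H5, 0.55. So the forecaster's guess that the carbon-carbon cleavage would be less advanced than the hydrogen motion does not hold. Over the three: the three forming and breaking bonds have made 50% of their change in bond order on average at the transition state. The calculation also gives a synchronicity of 0.81 at the transition state.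

For the energies, a convention comes in: what follows is electronic energy at B3LYP-D3/TZVP in the gas phase wherever nothing else is named, with each barrier counted from the reactant as the data set optimised it on its own. Bond orders and charges are ours, at B3LYP-D3(BJ)/def2-SVP on the geometries of the RGD1 data set; the energies are that set's own, at B3LYP-D3/TZVP; the set assigned the saddle point to this reaction with a trained classifier, and it reports no path followed from it at a DFT level. The calculation gives a barrier of 50.5 kcal/mol in electronic energy at B3LYP-D3/TZVP in the gas phase (above the reactant as the data set optimised it on its own). Between the two sides it gives a 14.8 kcal/mol reaction energy in electronic energy at B3LYP-D3/TZVP in the gas phase (between the molecules of the two sides, each as the data set optimised it on its own). For the way back it gives a 35.7 kcal/mol reverse barrier in electronic energy at B3LYP-D3/TZVP in the gas phase (above the separate products, each as the data set optimised it on its own).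

Now item by item. On the barrier: the blind forecast of 38.0 kcal/mol for the barrier in electronic energy at B3LYP-D3/TZVP in the gas phase (above the reactant as the data set optimised it on its own) lies 12.5 kcal/mol under the calculated value. On the bond from carbon to hydrogen: the blind forecast of 1.35 Å for C5-H5 at the transition state is 0.08 Å longer than the calculated value and counts as a hit. On the carbon-carbon bond: the forecast of 2.10 Å for C8-C7 is 0.22 Å shorter than the calculated value. On the position of the transition state: the blind forecast that the transition state would be central holds: this is a central transition state.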